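Read the groups off the drawing, from the atoms that end up joined: `Fc1ccc([C:9]#[N+:3][CH2-:1])cc1.c1ccc([C:7]#[CH:4])nc1>>Fc1ccc([C:9]2=[N:3][CH2:1][CH:4]=[C:7]2c2ccccn2)cc1`. The step drawn here, read from left to right, is a 1,3-dipolar cycloaddition of a nitrile ylide to an alkyne.

On the left, `[CH2-:1][N+:3]#[C:9]c1ccc(F)cc1` carries a para-fluorophenyl ring on C9. That carbon is drawn with a triple bond to N3, which bears a formal positive charge. Beyond N3 stands C1, a methylene end with two hydrogens and a formal negative charge. The second molecule, `[CH:4]#[C:7]c1ccccn1`, is an alkyne with a pyridine ring on C7, attached through the ring carbon next to the pyridine nitrogen. The other alkyne carbon, C4, carries one hydrogen and no further group.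

On the right stands one molecule, `Fc1ccc([C:9]2=[N:3][CH2:1][CH:4]=[C:7]2c2ccccn2)cc1`, which holds a five-membered ring with one nitrogen. Two bonds form: C9-C7 joins the carbon bearing the fluorophenyl ring to the carbon bearing the pyridine ring, and C1-C4 joins the methylene end to the hydrogen-bearing alkyne carbon. The two aromatic rings now stand on neighbouring ring carbons. No pair of atoms bonded on the left comes apart on the right. The link from C9 to the nitrogen, drawn triple on the left, is drawn double in the ring. C7-C4, also drawn triple on the left, is the other ring double bond. Neither N3 nor C1 carries a formal charge in the product.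

The geometries come from B3LYP-D3(BJ)/def2-SVP and stay the same at both levels; the comparison is of electronic energies in the gas phase; a reaction energy is the difference between the separate, relaxed molecules of the two sides. The reaction energy of this step is -93.0 kcal/mol at B3LYP-D3(BJ)/def2-SVP, -96.7 kcal/mol at ωB97M-V/def2-TZVP; the shift is -3.7 kcal/mol. Among the 296 steps counted for this class, the shift has a median of -2.9 kcal/mol, eight of ten from -4.5 kcal/mol to -2.2 kcal/mol; among those counted, this step lies inside that span. For a further step of this class, its reaction energy at B3LYP-D3(BJ)/def2-SVP less 2.9 kcal/mol stands for the one at ωB97M-V/def2-TZVP, with a margin of 1.6 kcal/mol, as far as that span reaches from the median; the margin is on the shift between the two levels alone, not on how accurate either level is. On this step: -93.0 kcal/mol less 2.9 kcal/mol gives -95.9 kcal/mol, where ωB97M-V/def2-TZVP gives -96.7 kcal/mol; the two values lie 0.8 kcal/mol apart, inside the margin.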